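Bonds to make, in `[CH:8]#[N+:4][O-:9].CC[C:5](C(F)(F)F)=[O:3]>>CC[C@:5]1(C(F)(F)F)[O:9][N:4]=[CH:8][O:3]1`: C8-O3 and O9-C5. O9 of the one molecule meets C5 of the other, while C8 meets O3. Those two new bonds close a ring of five atoms: C8, N4, O9, C5 and O3. As drawn, O3-C5 drops to a single bond, and C8-N4 goes from a triple bond in `[CH:8]#[N+:4][O-:9]` to a double bond in `CC[C@@:5]1(C(F)(F)F)[O:3][CH:8]=[N:4][O:9]1`. C5 ends up with four single bonds, to the ethyl group, the trifluoromethyl group, O3 and O9.

The second member keeps the ketone `CC[C:5](=[O:3])C(F)(F)F` and replaces the hydrogen on C8 with a vinyl group, as in `C=C[C:8]#[N+:4][O-:9]`. The change therefore stands directly on an atom that gains a bond, and everything else in the pair is identical. What does a vinyl group on that atom do to the barrier? What happens at C8-O3, the new bond at that atom? What happens at O9-C5, on the opposite side of the new ring?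

The barrier comes first. What follows is electronic energy at ωB97M-V/def2-TZVP on geometries from B3LYP-D3(BJ)/def2-SVP in the gas phase, with each barrier counted from the separated molecules, wherever nothing else is named. In the calculation, going from the hydrogen member to the vinyl member lowers the barrier in electronic energy above the separated molecules at ωB97M-V/def2-TZVP//B3LYP-D3(BJ)/def2-SVP in the gas phase by 4.1 kcal/mol, from 12.2 kcal/mol to 8.1 kcal/mol.

Now the transition states, bond by bond. The group stands on C8. The next bond to ask about is C8-O3. The optimised structures have a C8-O3 distance of 1.97 Å at the transition state of the hydrogen member, and a C8-O3 distance of 2.00 Å at the transition state of the vinyl member.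

And the bond between O9 and C5, two ring atoms away from the group? O9-C5 at the transition state of the hydrogen member, 2.11 Å, is longer than that bond at the transition state of the vinyl member, 2.06 Å.

How do the two new bonds stand against each other inside one structure? O9-C5 at the transition state of the hydrogen member, 2.11 Å, is longer than C8-O3, 1.97 Å, and O9-C5 at the transition state of the vinyl member, 2.06 Å, is longer than C8-O3, 2.00 Å.

Distances are one measure and bond orders are another, and bond orders are Wiberg bond orders in the IAO basis, at B3LYP-D3(BJ)/def2-SVP. How far have the two forming bonds come? The mean share of their change in bond order that the two forming bonds have made at the transition state of the hydrogen member, 30%, and that at the transition state of the vinyl member, 30%, are about the same. Taken one at a time in the parent case, O9-C5 and C8-O3 are about equally far along at the transition state of the hydrogen member.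

How evenly do the two bonds change in each member? The synchronicity at the transition state of the hydrogen member, 1.00, is larger than that at the transition state of the vinyl member, 0.91. As for the place of the saddle point on the path, the transition state is early in both members.

Where does the step end? The reaction energy in electronic energy between the separate, relaxed molecules of the two sides at ωB97M-V/def2-TZVP//B3LYP-D3(BJ)/def2-SVP in the gas phase for the hydrogen member, -41.5 kcal/mol, is higher than that for the vinyl member, -44.4 kcal/mol.

A second pair of barriers stands beside the first: the barrier in electronic energy above the separated molecules at B3LYP-D3(BJ)/def2-SVP in the gas phase for the hydrogen member, 10.0 kcal/mol, is higher than that for the vinyl member, 5.9 kcal/mol.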